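Which of four ways of joining the diene `Cl/[CH:5]=[CH:1]/[CH:2]=[CH2:6]` to the aldehyde `Fc1c(F)c(F)c(C[CH:8]=[O:3])c(F)c1F` has the smallest barrier, and what goes along with that barrier at the transition state? In the diene, C5 carries the chlorine and C6 is the methylene end. In the aldehyde, C8 is the carbonyl carbon, bonded to O3, and it bears a methylene group linked to a pentafluorophenyl ring. Two new bonds close a six-membered ring that holds O3, and the fork lies in which end of the diene meets which atom of the carbonyl group. The meta paths run as `Cl/[CH:5]=[CH:1]/[CH:2]=[CH2:6].Fc1c(F)c(F)c(C[CH:8]=[O:3])c(F)c1F>>Fc1c(F)c(F)c(C[C@@H:8]2[CH2:6][CH:2]=[CH:1][C@@H:5](Cl)[O:3]2)c(F)c1F`: C6-C8 forms and C5-O3 forms. The ortho paths run as `Cl/[CH:5]=[CH:1]/[CH:2]=[CH2:6].Fc1c(F)c(F)c(C[CH:8]=[O:3])c(F)c1F>>Fc1c(F)c(F)c(C[C@@H:8]2[C@H:5](Cl)[CH:1]=[CH:2][CH2:6][O:3]2)c(F)c1F`: C5-C8 forms and C6-O3 forms. On all four paths, C1-C2 rises to a double bond, while C1-C5, C2-C6 and C8-O3 each drop to a single bond. Each orientation goes by two names: exo meta and endo meta make the same bonds and differ in the configuration drawn at C5, and endo ortho and exo ortho likewise. Three questions stand open. How far has each new bond come at each transition state? How high is each barrier? What at the transition state goes with the barrier?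

For the bonds, by bond order is meant the Wiberg bond order in the IAO basis, by charge the IAO charge, at B3LYP-D3(BJ)/def2-SVP. Along the meta orientation, C6-C8 has covered 50% of the way to its product bond order at the transition state of the exo meta path, and C5-O3 has covered 31% of the way to its product bond order. The endo partner comes next: C6-C8 has covered 52% of the way to its product bond order at the transition state of the endo meta path, and C5-O3 has covered 27% of the way to its product bond order. On the ortho side, C5-C8 has covered 46% of the way to its product bond order at the transition state of the endo ortho path, and C6-O3 has covered 41% of the way to its product bond order. For its exo partner, C5-C8 has covered 42% of the way to its product bond order at the transition state of the exo ortho path, and C6-O3 has covered 41% of the way to its product bond order.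

Now the energies: unless something else is named, barriers are counted from the separated molecules and given in electronic energy, in the gas phase, at ωB97M-V/def2-TZVP//B3LYP-D3(BJ)/def2-SVP. The calculation places the four paths in rising order of the barrier in electronic energy above the separated molecules at ωB97M-V/def2-TZVP//B3LYP-D3(BJ)/def2-SVP in the gas phase: the endo meta path, 22.6 kcal/mol; the endo ortho path, 24.1 kcal/mol, and the exo meta path, 24.3 kcal/mol, about the same; the exo ortho path, 26.7 kcal/mol. Between the two endo paths, the barrier in electronic energy above the separated molecules at ωB97M-V/def2-TZVP//B3LYP-D3(BJ)/def2-SVP in the gas phase of the endo meta path lies 1.5 kcal/mol below that of the endo ortho path, and the endo meta path is favoured over the endo ortho path, of the paths computed. Within the meta orientation, the barrier in electronic energy above the separated molecules at ωB97M-V/def2-TZVP//B3LYP-D3(BJ)/def2-SVP in the gas phase of the exo meta path lies 1.7 kcal/mol above that of the endo meta path. The series as a whole has a range of 4.1 kcal/mol between the lowest and the highest value of the barrier in electronic energy above the separated molecules at ωB97M-V/def2-TZVP//B3LYP-D3(BJ)/def2-SVP in the gas phase in the series. The four products come out in rising order of the reaction energy in electronic energy between the separate, relaxed molecules of the two sides at ωB97M-V/def2-TZVP//B3LYP-D3(BJ)/def2-SVP in the gas phase: the exo meta path, -34.2 kcal/mol; the endo meta path, -31.4 kcal/mol; the exo ortho path, -29.6 kcal/mol; the endo ortho path, -27.3 kcal/mol.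

Which new bond has come further on the two meta paths? Here at the transition state of the endo meta path, C6-C8 is further along than C5-O3, and at the transition state of the exo meta path, C6-C8 is further along than C5-O3. In the exo ortho structure, the answer differs in kind: at the transition state of the exo ortho path, C5-C8 and C6-O3 are about equally far along. Where do the transition states stand along their paths? In the computed profiles, the transition state of the endo meta path is early, and the transition state of the exo meta path is central. For the ortho pair, the transition state of the endo ortho path is central, and the transition state of the exo ortho path is central.

The charges remain to be read, path by path. At the ends of the diene, the calculation shows C6 with a charge of -0.29 e at the transition state of the endo meta path and C5 with a charge of -0.03 e. The optimised ortho structure with the same endo name has C5 with a charge of -0.17 e at the transition state of the endo ortho path and C6 with a charge of -0.12 e. The carbonyl oxygen comes next, with the meta pair showing O3 with a charge of -0.45 e at the transition state of the exo meta path and O3 with a charge of -0.47 e at the transition state of the endo meta path. The ortho pair shows O3 with a charge of -0.43 e at the transition state of the endo ortho path and O3 with a charge of -0.41 e at the transition state of the exo ortho path. Does the barrier go along with the charge on O3 at the transition state?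

Among the four paths, in every pair that differs in both, the lower barrier in electronic energy above the separated molecules at ωB97M-V/def2-TZVP//B3LYP-D3(BJ)/def2-SVP in the gas phase goes with the more negative charge on O3 at the transition state; in two further pairs the barrier differs though that charge does not.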